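The forecaster saw the drawn structures, the four bonds that change, and the level and medium of the calculation. It saw no geometry, no energy and no bond order. The step is `CC(O)(C[CH:1](C)O)[C:8](=O)[OH:5]>>CC1(O)C[C:1](C)(O)[C:8]1=O.[OH2:5]`. In the reactant `CC(O)(C[CH:1](C)O)[C:8](=O)[OH:5]` the carbon C1 carries a methyl group, a hydroxyl group and the hydrogen H1, and a methylene group joins it to the carbon that bears the carboxylic acid group. C8 is the acid carbon and O5 the oxygen of its hydroxyl group. Between reactant and products C1-C8 forms and O5-H1 forms, while C1-H1 breaks and C8-O5 breaks. The products are the four-membered cyclic ketone `CC1(O)C[C:1](C)(O)[C:8]1=O` and water, `[OH2:5]`. The reacting atoms C1, H1, O5 and C8 make a ring of four at the transition state.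

From these drawings the forecaster reasoned toward a barrier. It thought that a four-atom ring of reacting atoms and a four-membered carbon ring under construction would each be costly with no catalyst present. The forecaster judged H1 to sit on a carbon that is neither acidic nor prone to give up its hydrogen. It reasoned that the neighbouring hydroxyl and methyl groups could steady some positive charge on C1, but that the cost of parting C1 from H1 would stay high. The forecaster argued that the single bond from C8 to O5 should lengthen a good deal so that the carbonyl carbon could accept the incoming carbon. It expected the new carbon-carbon bond to return its energy only when close to complete, and it inferred that the transition state should lie toward the product side. Both breaking bonds were accordingly expected to be stretched well beyond their share.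

The geometry comes next. The calculation places C1-C8 at 2.01 Å and O5-H1 at 1.25 Å and C1-H1 at 1.51 Å and C8-O5 at 1.82 Å at the transition state. For the electronic description, the bond orders are of Wiberg's kind, in the IAO basis and the charges are IAO charges, at B3LYP-D3(BJ)/def2-SVP on the data set's geometries. The two breaking bonds can be set side by side: the bond order of C8-O5 at the transition state, 0.45, is larger than that of C1-H1, 0.28. For the two forming bonds, the bond order of C1-C8 at the transition state, 0.37, and that of O5-H1, 0.38, are about the same. On how far the breaking bonds stand: C1-H1 stands at 69% of its change in bond order at the transition state, and C8-O5 stands at 59% of its change in bond order. On the forming bonds: C1-C8 stands at 39% of its change in bond order, and O5-H1 stands at 43% of its change in bond order. Against the ring-closing bond two statements can be made: C1-H1 is further along than C1-C8 at the transition state, and C8-O5 is further along than C1-C8 at the transition state. Across the whole set, on average the four forming and breaking bonds stand at 53% of their change in bond order at the transition state. The calculation also gives a charge of 0.30 e on H1 and a charge of -0.62 e on O5, beside a charge of 0.40 e on C8.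

The energies need a convention: unless something else is named, an energy here is an electronic energy at B3LYP-D3/TZVP in the gas phase, and a barrier is counted from the reactant as the data set optimised it on its own. The saddle point and the energies, at B3LYP-D3/TZVP, come from the RGD1 data set, which assigned the saddle point to this reaction with a trained classifier and reports no path followed from it at a DFT level; ours, on the data set's geometries, are the bond orders and charges, at B3LYP-D3(BJ)/def2-SVP. What is shown is thus a saddle point and the minima of the two sides, each as a separate picture. For the forward direction the calculation gives an 87.8 kcal/mol barrier in electronic energy at B3LYP-D3/TZVP in the gas phase (above the reactant as the data set optimised it on its own). Between the two sides it gives a 38.6 kcal/mol reaction energy in electronic energy at B3LYP-D3/TZVP in the gas phase (between the molecules of the two sides, each as the data set optimised it on its own). For the back reaction, water adding to the ketone, it gives a reverse barrier of 49.2 kcal/mol in electronic energy at B3LYP-D3/TZVP in the gas phase (above the separate products, each as the data set optimised it on its own).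

The verdicts can now be taken item by item. On the bond from carbon to hydrogen: the blind forecast of 1.45 Å for C1-H1 at the transition state was 0.06 Å too short, which counts as a hit. On the bond from the acid carbon to its hydroxyl oxygen: the forecast of 1.95 Å for C8-O5 was 0.13 Å too long, which counts as a hit. On the position of the saddle point: the blind forecast that the transition state would be late does not hold: the transition state is central. On the height: the blind forecast of 75.0 kcal/mol for the barrier in electronic energy at B3LYP-D3/TZVP in the gas phase (above the reactant as the data set optimised it on its own) was 12.8 kcal/mol too low.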